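If all I have are the drawn structures of this step, how far can I get toward its barrier and its transition state?

Let us begin with what the forecaster could see, and what not. It saw the structures, the bonds that change, the level, the medium and what was asked; it saw no number from the calculation. The step, with its atoms labelled, runs `CC(=O)N(C)[C:2]1=[C:4](Cl)[C:10](=[O:3])[C:7](=[O:1])[O:8]1>>CC(=O)N(C)[C:2]([C:4](Cl)=[C:10]=[O:3])=[O:8].[C-:7]#[O+:1]`. The step drawn here, read from left to right, is a loss of carbon monoxide from a furan-2,3-dione to an alpha-oxoketene.

Take the reactant first, the way you would with a pencil. O8, C2, C4, C10 and C7 make a ring of five atoms. C7 and C10 each carry a carbonyl oxygen, O1 on C7 and O3 on C10. C4 bears the chlorine, and C2 bears a nitrogen with a methyl and an acetyl group. Two bonds break, O8-C7 and C7-C10, and C7 leaves with O1 as carbon monoxide. O8-C2 rises to a double bond, C10-C4 rises to a double bond, C7-O1 rises to a triple bond, and C4-C2 drops to a single bond.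

Now follow the forecaster's thinking. The forecaster expected O8-C7 to be the stronger and more polar of the two breaking bonds. It reasoned that the two carbonyl carbons joined in C7-C10 would repel each other. The forecaster concluded that C7-C10 should be long at the transition state, and that O8-C7 should be stretched only modestly. The forecaster pictured that transition state roughly midway along the path. For the barrier, the forecaster reasoned that the nitrogen group on C2 would help O8 release C7. It thought that the chlorine on C4 would make C10 readier for its ketene role. The forecaster concluded that both substituents would lower the barrier somewhat, and that the stability of carbon monoxide should favour the loss as well.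

With that in mind, turn to the calculation. Energies are given in electronic energy with zero-point energy at PBE0-D3(BJ)/def2-TZVP//B3LYP-D3(BJ)/def2-SVP in the gas phase, unless something else is named, and a barrier is counted from the minimum at the reactant end of the path. The calculation gives a barrier of 29.8 kcal/mol in electronic energy with zero-point energy above the minimum at the reactant end of the path at PBE0-D3(BJ)/def2-TZVP//B3LYP-D3(BJ)/def2-SVP in the gas phase. The blind forecast of 31.0 kcal/mol for the barrier in electronic energy with zero-point energy above the minimum at the reactant end of the path at PBE0-D3(BJ)/def2-TZVP//B3LYP-D3(BJ)/def2-SVP in the gas phase lies 1.2 kcal/mol over the calculated value and counts as a hit. The whole step carries a reaction energy of 19.4 kcal/mol in electronic energy with zero-point energy between the minima at the two ends of the path at PBE0-D3(BJ)/def2-TZVP//B3LYP-D3(BJ)/def2-SVP in the gas phase.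

Next, the transition state itself, which has a single imaginary frequency of 230i cm-1. C7-C10 makes up 71% of the stretching of the two breaking bonds in the imaginary mode. Along the path the bonds change in one stage.

Now the lengths, bond by bond. The optimised structures show O8-C7 measuring 1.40 Å at the reactant end of the path and O8-C7 measuring 2.16 Å at the transition state. The forecast of 1.65 Å for O8-C7 is 0.51 Å shorter than the calculated value. The other breaking bond has C7-C10 measuring 1.55 Å at the reactant end of the path and C7-C10 measuring 2.06 Å at the transition state. The forecast of 2.10 Å for C7-C10 is 0.04 Å longer than the calculated value and counts as a hit.

One convention comes in at this point: by bond order is meant the Wiberg bond order in the IAO basis, by charge the IAO charge, at B3LYP-D3(BJ)/def2-SVP. The atom C7 carries 0.47 e on C7 at the reactant end of the path and 0.29 e on C7 at the transition state. Its partner O8 carries -0.33 e on O8 at the reactant end of the path and -0.44 e on O8 at the transition state.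

How far have the bonds come? The transition state has an O8-C7 bond order of 0.19 and a C7-C10 bond order of 0.36. The chain that remains shows an O8-C2 bond order of 1.56, a C10-C4 bond order of 1.43 and a C4-C2 bond order of 1.12. O8-C7 stands at 81% of its change in bond order, and C7-C10 stands at 59% of its change in bond order. The two breaking bonds have made 70% of their change in bond order on average. The blind forecast that the transition state would be central does not hold: the transition state is late. For steps of this kind the more reliable ωB97M-V/def2-TZVP puts the reaction energy about 11 kcal/mol lower than PBE0-D3(BJ)/def2-TZVP does, which would make it about +8 kcal/mol with zero-point energy for this step. For steps of this kind ωB97M-V/def2-TZVP puts the barrier about 5 kcal/mol lower than PBE0-D3(BJ)/def2-TZVP does.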